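Which groups sit on the reacting atoms of `CC[N+:4](=[CH2:2])[O-:9].O=C[CH:5]=[CH2:7]>>CC[N:4]1[CH2:2][CH2:7][C@@H:5](C=O)[O:9]1`? On the left, N4 carries an ethyl group and the negatively charged oxygen O9, and it is double-bonded to the methylene carbon C2, with a positive formal charge on N4. In the second molecule, C5 carries a formyl group and is double-bonded to the methylene end C7.

Which bonds change? C2-C7 and O9-C5 form. C2-N4 drops to a single bond, and C7-C5 drops to a single bond. The product `CC[N:4]1[CH2:2][CH2:7][C@@H:5](C=O)[O:9]1` has a ring of five atoms, N4, C2, C7, C5 and O9, with the formyl group on C5 and the ethyl group on N4. As drawn, from left to right, this step is a 1,3-dipolar cycloaddition of a nitrone to an alkene.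

How high should the climb be? The forecaster reasoned that the electron-poor alkene would narrow the frontier gap between the two partners.

How much energy should the step release? The forecaster reasoned that the carbon-nitrogen double bond and the alkene would trade their two pi bonds for two sigma bonds, and it expected the conjugation between alkene and aldehyde to be lost.

How high is the saddle point, then? Unless the sentence names something else, read every energy as electronic energy at ωB97M-V/def2-TZVP on geometries from B3LYP-D3(BJ)/def2-SVP in the gas phase and every barrier as measured from the separated molecules. The calculation arrives at a barrier that comes to 7.1 kcal/mol above the separated molecules, in electronic energy at ωB97M-V/def2-TZVP//B3LYP-D3(BJ)/def2-SVP in the gas phase. The blind forecast of 13.5 kcal/mol for the barrier in electronic energy above the separated molecules at ωB97M-V/def2-TZVP//B3LYP-D3(BJ)/def2-SVP in the gas phase came out 6.4 kcal/mol too high.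

Does that number stay the same when the kind of energy changes? Zero-point energy brings a barrier that comes to 9.1 kcal/mol above the separated molecules, in electronic energy with zero-point energy at ωB97M-V/def2-TZVP//B3LYP-D3(BJ)/def2-SVP in the gas phase. With enthalpy the step shows a barrier that comes to 8.3 kcal/mol above the separated molecules, in enthalpy at ωB97M-V/def2-TZVP//B3LYP-D3(BJ)/def2-SVP in the gas phase. Harmonic free energy gives a barrier that comes to 21.8 kcal/mol above the separated molecules, in free energy (harmonic, 1 atm) at ωB97M-V/def2-TZVP//B3LYP-D3(BJ)/def2-SVP in the gas phase.

What happens with the soft vibrations? The treatment of low modes after Grimme places each vibration's entropy between that of a harmonic oscillator and that of a free rotor, the closer to the rotor the softer the vibration, while zero-point energy and enthalpy stay harmonic. That treatment yields a barrier that comes to 22.0 kcal/mol above the separated molecules, in free energy (low modes after Grimme, 1 atm) at ωB97M-V/def2-TZVP//B3LYP-D3(BJ)/def2-SVP in the gas phase.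

And the standard state? The harmonic free energy for the other standard state comes as a barrier that comes to 20.0 kcal/mol above the separated molecules, in free energy (harmonic, 1 M) at ωB97M-V/def2-TZVP//B3LYP-D3(BJ)/def2-SVP in the gas phase. Its counterpart with low modes after Grimme is a barrier that comes to 20.1 kcal/mol above the separated molecules, in free energy (low modes after Grimme, 1 M) at ωB97M-V/def2-TZVP//B3LYP-D3(BJ)/def2-SVP in the gas phase.

Where does the step lead? The path ends with a -26.3 kcal/mol reaction energy between the minima at the two ends of the path, in electronic energy at ωB97M-V/def2-TZVP//B3LYP-D3(BJ)/def2-SVP in the gas phase. The same two minima show a -19.4 kcal/mol reaction energy between the minima at the two ends of the path, in electronic energy at B3LYP-D3(BJ)/def2-SVP in the gas phase. The two sides also have a -32.3 kcal/mol reaction energy between the separate, relaxed molecules of the two sides, in electronic energy at ωB97M-V/def2-TZVP//B3LYP-D3(BJ)/def2-SVP in the gas phase. The blind forecast of -31.0 kcal/mol for the reaction energy in electronic energy between the separate, relaxed molecules of the two sides at ωB97M-V/def2-TZVP//B3LYP-D3(BJ)/def2-SVP in the gas phase came out 1.3 kcal/mol too high, which counts as a hit.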